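The step as drawn is `Cl[C:8]#[N+:9][O-:7].CC(=O)C1=CC(=O)[CH:3]=[CH:5]C1=O>>CC(=O)C1=CC(=O)[C@@H:3]2[O:7][N:9]=[C:8](Cl)[C@@H:5]2C1=O`. As drawn, from left to right, this step is a 1,3-dipolar cycloaddition of a nitrile oxide to an alkene. In the quinone partner a six-membered carbon ring holds two ketone carbonyls across the ring from each other, with two ring double bonds between them. One of these double bonds carries an acetyl group on one of its carbons and a hydrogen on the other. The other, C5-C3, carries one hydrogen on each of its carbons and no further substituent. Each of C3 and C5 has a ring carbonyl carbon as its neighbour outside this bond, and the two neighbours differ: the carbonyl carbon beside C5 is joined to the ring carbon bearing the acetyl group, and the carbonyl carbon beside C3 is joined to a ring carbon bearing a hydrogen. The two ends of the double bond are therefore not equivalent. In the nitrile oxide, chlorine sits on C8, C8 is triply bonded to N9, N9 carries a formal positive charge and O7 a formal negative charge. Two bonds form: C8-C5 joins the nitrile oxide carbon to the quinone carbon on the acetyl side, and O7-C3 joins the oxygen to the other alkene carbon. C5-C3 drops to a single bond, and C8-N9 drops to a double bond. The product holds a new ring of O7, N9, C8, C5 and C3, fused to the six-membered ring along C5-C3; C3 now bears O7, C5 bears C8, each with its hydrogen, and C8 keeps its chlorine. Electronic energies in the gas phase, barriers from the complex of the two partners; both levels on geometries from B3LYP-D3(BJ)/def2-SVP. From the separated molecules this step's barrier at M06-2X/def2-TZVP reads 9.4 kcal/mol; they first bind to a complex 5.6 kcal/mol below them, and from that complex the barriers here are counted. At M06-2X/def2-TZVP this step's barrier is 15.0 kcal/mol, at ωB97M-V/def2-TZVP 11.6 kcal/mol: a move by -3.4 kcal/mol. The 1,474 steps of its class computed alike show -2.7 kcal/mol in the median for that change, eight of ten between -3.3 kcal/mol and -1.8 kcal/mol: this step lies under the lower end of that span. In eight of ten or more of these steps the class's median, added to the barrier at M06-2X/def2-TZVP, gave the barrier at ωB97M-V/def2-TZVP to within 0.9 kcal/mol: on a next step of the class computed alike allow for that much. This step's own sum, 12.3 kcal/mol, misses its barrier at ωB97M-V/def2-TZVP by 0.7 kcal/mol: within the allowance; the allowance is the longer of the span's two sides, so a step beyond the span's nearer end can still lie within the allowance; taken as it is, the barrier at M06-2X/def2-TZVP misses that at ωB97M-V/def2-TZVP by 3.4 kcal/mol; this step is itself among the 1,474 steps counted.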